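`CC(C)O[C@@H:5](C)/[CH:4]=[CH:3]\[CH:6]=[CH2:7]`

A: Begin with the bonds. H5-C5 breaks and H5-C7 forms. The hydrogen leaves the carbon that bears the isopropoxy group and a methyl group, and it arrives at the terminal methylene end of the diene.

B: And the carbon chain between C5 and C7?

A: It reorganises in the same step. C5-C4 rises to a double bond, C4-C3 drops to a single bond, C3-C6 rises to a double bond, C6-C7 drops to a single bond. The reactant is `CC(C)O[C@@H:5](C)/[CH:4]=[CH:3]\[CH:6]=[CH2:7]` and the product is `CC(C)O/[C:5](C)=[CH:4]\[CH:3]=[CH:6]/[CH3:7]`.

B: So the oxygen ends up on a double-bonded carbon, and C7 becomes a methyl group. Nothing leaves, nothing joins; one molecule on each side. Where do the geometries come from?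

A: The saddle point and the minima on both sides were optimised at B3LYP-D3(BJ)/def2-SVP. All other levels are single points on those structures.

B: Then the open questions are these. How high is the barrier? By how much does it differ when another level is applied to the same structures? What does the dispersion term contribute? State your convention before any energy.

A: Here, barriers are counted from the reactant at its lowest located minimum; unless something else is named they are given in electronic energy, in the gas phase, at B3LYP-D3(BJ)/def2-SVP.

B: Start with the dispersion term, which belongs to the geometry's own level.

A: For this hydrogen shift, at B3LYP-D3(BJ)/def2-SVP, in electronic energy, the D3(BJ) dispersion term lowers the barrier, counted from the reactant at its lowest located minimum, by 3.0 kcal/mol.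

B: Now the other levels, shifts only, one name after another.

A: I take the range-separated level with the same basis set as the geometry to begin with: going from B3LYP-D3(BJ)/def2-SVP to ωB97X-D/def2-SVP//B3LYP-D3(BJ)/def2-SVP, in electronic energy in the gas phase, raises the barrier, counted from the reactant at its lowest located minimum, by 1.7 kcal/mol.

B: And that level with the triple-zeta basis set?

A: There, going from B3LYP-D3(BJ)/def2-SVP to ωB97X-D/def2-TZVP//B3LYP-D3(BJ)/def2-SVP, in electronic energy in the gas phase, raises the barrier, counted from the reactant at its lowest located minimum, by 4.5 kcal/mol.

B: Two triple-zeta levels remain.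

A: For one of them, going from B3LYP-D3(BJ)/def2-SVP to ωB97M-V/def2-TZVP//B3LYP-D3(BJ)/def2-SVP, in electronic energy in the gas phase, raises the barrier, counted from the reactant at its lowest located minimum, by 4.5 kcal/mol. For the other, going from B3LYP-D3(BJ)/def2-SVP to M06-2X/def2-TZVP//B3LYP-D3(BJ)/def2-SVP, in electronic energy in the gas phase, raises the barrier, counted from the reactant at its lowest located minimum, by 4.3 kcal/mol.

B: Before the barriers themselves, the reaction energy. What does moving H5 from C5 to C7 give between the two minima?

A: The geometry's own level yields a -8.8 kcal/mol reaction energy in electronic energy between the separate, relaxed molecules of the two sides at B3LYP-D3(BJ)/def2-SVP in the gas phase. On the same structures one single point returns a -7.7 kcal/mol reaction energy in electronic energy between the separate, relaxed molecules of the two sides at ωB97X-D/def2-TZVP//B3LYP-D3(BJ)/def2-SVP in the gas phase.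

B: And the remaining triple-zeta levels?

A: One finds a -7.1 kcal/mol reaction energy in electronic energy between the separate, relaxed molecules of the two sides at ωB97M-V/def2-TZVP//B3LYP-D3(BJ)/def2-SVP in the gas phase, and also a -7.8 kcal/mol reaction energy in electronic energy between the separate, relaxed molecules of the two sides at M06-2X/def2-TZVP//B3LYP-D3(BJ)/def2-SVP in the gas phase.

B: Good. Now close with the barriers, every level side by side.

A: For the transfer of H5, keeping the structures of the saddle point and of the minima on both sides as B3LYP-D3(BJ)/def2-SVP gave them, the barrier in electronic energy above the reactant at its lowest located minimum in the gas phase is 32.6 kcal/mol at B3LYP-D3(BJ)/def2-SVP, 35.6 kcal/mol at B3LYP/def2-SVP, 36.9 kcal/mol at M06-2X/def2-TZVP, 37.0 kcal/mol at ωB97M-V/def2-TZVP, 34.2 kcal/mol at ωB97X-D/def2-SVP and 37.0 kcal/mol at ωB97X-D/def2-TZVP.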